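Question: for the rearrangement `[H]/N=[C:2]1\[NH:3][C:5]1(N(C)N)[CH3:6]>>[H]/N=[C:2]([CH3:6])/[C:5](N(C)N)=[N:3]/[H]`, what did a forecast made from the structures alone say about the transition state and the barrier, and what does the calculation give?

The forecaster could see the two drawn structures, the list of changing bonds, and the level and medium; it could see no length, no bond order and no energy. The drawn structures show this. The reactant `[H]/N=[C:2]1\[NH:3][C:5]1([CH3:6])N(C)N` holds a ring of three atoms, C2, N3 and C5. C2 carries an exocyclic imine group, and C5 carries the methyl carbon C6 and a hydrazino group. In the product `[H]/[N:3]=[C:5](/[C:2]([CH3:6])=N/[H])N(C)N` the ring is gone. C2-N3 breaks, C6-C5 breaks, C6-C2 forms, and C5-N3 rises to a double bond. The reacting atoms C2, N3, C5 and C6 make up a ring of four atoms at the transition state.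

The forecaster reasoned that the electron pair of the breaking ring bond would stay on N3 and that C2 would be left short of electrons. It thought that the imine nitrogen on C2 would donate its lone pair into that centre, and that C2 would thereby be a good place for a migrating methyl group. It expected C5 to become short of electrons in turn, with the hydrazino nitrogen expected to donate to it and N3 expected to close the new double bond. Both centres should therefore be supported by neighbouring lone pairs, and the forecaster argued that this would keep the barrier down. The forecaster judged that a methyl shift by a bridged arrangement of three centres would cost a fair amount all the same. It also reasoned that the ring bond would have to be largely severed before the methyl group could bridge. C2-N3 was thus expected to be stretched beyond bonding distance, with the methyl carbon expected roughly between C5 and C2 and with C6-C5 expected to be elongated. The forecaster concluded that the transition state should be central, because much of the reorganisation would be in progress while the new bonds would be only partly made.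

Now the calculation, geometry to begin with. The saddle point shows lengths of 2.13 Å for C6-C2 and 1.91 Å for C6-C5 and 2.34 Å for C2-N3 at the transition state. For what comes next, charges are IAO charges and bond orders are Wiberg bond orders in the IAO basis, at B3LYP-D3(BJ)/def2-SVP on the data set's geometries. At the methyl carbon the calculation gives a bond order of 0.47 for C6-C5 at the transition state and a bond order of 0.35 for C6-C2. At the nitrogen it gives a bond order of 0.24 for C2-N3 and a bond order of 1.43 for C5-N3. On how much each bond has changed: C2-N3 has made 80% of its change in bond order, C6-C5 has made 53% of its change in bond order, and C6-C2 has made 34% of its change in bond order. Comparing the ring bond with the new bond: C2-N3 is further along than C6-C2 at the transition state. Over all three, on average the three forming and breaking bonds stand at 56% of their change in bond order at the transition state.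

For the energies, what follows is electronic energy at B3LYP-D3/TZVP in the gas phase wherever nothing else is named, with each barrier counted from the reactant as the data set optimised it on its own. The saddle point and the energies, at B3LYP-D3/TZVP, come from the RGD1 data set, which assigned the saddle point to this reaction with a trained classifier and reports no path followed from it at a DFT level; ours, on the data set's geometries, are the bond orders and charges, at B3LYP-D3(BJ)/def2-SVP. The calculation gives a barrier in electronic energy at B3LYP-D3/TZVP in the gas phase (above the reactant as the data set optimised it on its own) that comes to 64.3 kcal/mol. Between the two sides it gives a -31.8 kcal/mol reaction energy in electronic energy at B3LYP-D3/TZVP in the gas phase (between the molecules of the two sides, each as the data set optimised it on its own). For the back reaction it gives a 96.1 kcal/mol reverse barrier in electronic energy at B3LYP-D3/TZVP in the gas phase (above the product as the data set optimised it on its own).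

The verdicts come item by item. On the methyl bond that breaks: the blind forecast of 1.95 Å for C6-C5 at the transition state is 0.04 Å longer than the calculated value and counts as a hit. On the ring bond: the forecast of 2.20 Å for C2-N3 is 0.14 Å shorter than the calculated value and counts as a hit. On the position of the transition state: the blind forecast that the transition state would be central holds: the transition state is central. On the barrier: the blind forecast of 32.0 kcal/mol for the barrier in electronic energy at B3LYP-D3/TZVP in the gas phase (above the reactant as the data set optimised it on its own) lies 32.3 kcal/mol under the calculated value.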